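`[Rh+2:4]<-1<-2<-3<-4(<-[c]5([c]4(C)[c]3(C)[c-]1(C)[c]52C)C)([O:6]C(=[O:5])C)<-[n:1]1c2ncccc2c(Nc2cc(Cl)ccc2)nc1-c1cccc[cH:3]1`

Both sides of this step keep the fused heterocycle with its chlorophenylamino arm, and N1 stays attached to Rh4 throughout. Here is the step, colleague: `[Rh+2:4]<-1<-2<-3<-4(<-[c]5([c]4(C)[c]3(C)[c-]1(C)[c]52C)C)([O:6]C(=[O:5])C)<-[n:1]1c2ncccc2c(Nc2cc(Cl)ccc2)nc1-c1cccc[cH:3]1>>[Rh+2:4]<-1<-2<-3<-45(<-[n:1]6c7ncccc7c(Nc7cc(Cl)ccc7)nc6-c6[c:3]5cccc6)(<-[c]5([c]4(C)[c]3(C)[c-]1(C)[c]25C)C)<-[O:6]=C([OH:5])C`. The change drawn is a metalation of an aromatic carbon by rhodium, with the proton passed to a bound carboxylate. The ligands of Rh4 at the start include pentamethylcyclopentadienyl and acetate. N1 sits on the metal as well, the acetate holds on through O6 with O5 free, and the aryl ring on the carbon next to N1 carries C3 with its H3. A neural network potential named OrbMol v2 supplied the energies and structures. By the drawing, Rh4-C3 and H3-O5 form, and C3-H3 breaks. At the start C3 is within reach of Rh4, a contact that is not drawn. The system is a singly charged cation, taken without a counterion.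

The forecaster saw the drawing, the type of step and a note on the start, and no number. It judged the start well set up, with N1 holding the aryl group beside the metal and O5 free to reach H3, and it looked for little reorganisation. It weighed an electron-rich methylated ring that made the metal less electrophilic against the overall positive charge that still polarised the C3-H3 bond, and it counted acetate as a competent internal base. It settled on a low barrier, held up by a stabilised contact complex, by the aryl ring that still had to twist toward the plane of the fused heterocycle, and by some crowding between the fused ring beside N1 and the methylated ring. It placed the saddle point late in metal-carbon bonding, with the new bond to rhodium almost formed, and it pictured C3-H3 clearly stretched with the proton about midway to O5. For the overall energy it set a strong rhodium-aryl bond and a new metallacycle, with the acid still held through O6, against the lost anionic oxygen donor and the lost carbon-hydrogen bond, and it called the step about neutral and slightly downhill.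

Now the calculation, starting with the geometry. In the first minimum Rh4-C3 is 2.61 Å, at the saddle point 2.23 Å, in the second minimum 2.04 Å. For Rh4-C3 in the transition state the forecast stood at 2.18 Å, 0.05 Å too short. C3-H3 is 1.09 Å in the first minimum and 1.33 Å at the saddle point. The guess of 1.35 Å for C3-H3 in the transition state lay 0.02 Å too long. H3-O5 is 1.33 Å at the transition state and 0.98 Å in the second minimum. At the transition state the angle C3-H3-O5 comes to 163°, and at the transition state the angle O6-Rh4-C3 comes to 101°. Rh4-O6 goes from 2.04 Å through 2.10 Å at the saddle to 2.18 Å. Rh4-N1 measures 2.11 Å at the transition state, against 2.12 Å in the first minimum and 2.10 Å in the second minimum. The angle N1-Rh4-C3 is 77° in the transition structure and 78° in the second minimum.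

OrbMol v2 approximates ωB97M-V/def2-TZVPD, and a small network taught at this level on like steps corrected the electronic energies. Zero-point energy is missing from the electronic energies, while a hydrogen moves in this step. Values are gas-phase electronic energy, counted from the starting form. The path makes a climb of 7.6 kcal/mol to the saddle point. One starting conformer underlies the barrier. The guess for the barrier, 9.0 kcal/mol, ended up 1.4 kcal/mol too high. The step ends 8.8 kcal/mol below its start. That leaves a return barrier of 16.4 kcal/mol. On end minus start the forecaster offered -2.0 kcal/mol, which is 6.8 kcal/mol too high. Opening the carboxylate chelate comes before this step and is not in the barrier. Just this step of the cycle was computed.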